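Which groups sit on or next to the reacting atoms of `F[C:1](=[CH2:7])[CH:9]=[O:4].C1CO[CH:5]=[CH:2]C1>>F[C:1]1=[CH:9][O:4][C@@H:5]2OCCC[C@@H:2]2[CH2:7]1`? In the left-hand molecule, `[CH2:7]=[C:1](F)[CH:9]=[O:4]`, fluorine sits on C1, which is double-bonded to the methylene carbon C7 and single-bonded to the aldehyde carbon C9. C9 bears one hydrogen and is double-bonded to O4.

In the second molecule, `[CH:2]1=[CH:5]OCCC1`, C5 and C2 are joined by a double bond inside a six-membered ring. C5 carries the ring oxygen, C2 carries a ring methylene group, and each bears one hydrogen.

As drawn, from left to right, this step is a hetero-Diels-Alder reaction of a heterodiene with an alkene.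

Which atoms of the two molecules become linked? The methylene end C7 meets C2, and C7-C2 forms. The aldehyde oxygen O4 meets C5, and O4-C5 forms.

What becomes of the double bonds? C7-C1 drops to a single bond, as do C9-O4 and C2-C5. C1-C9 rises to a double bond.

What does the product look like? In `F[C:1]1=[CH:9][O:4][C@@H:5]2OCCC[C@@H:2]2[CH2:7]1`, a new six-membered ring of C1, C9, O4, C5, C2 and C7 shares the C2-C5 edge with the ring of the second molecule. C5 now carries two oxygens, O4 and the ring oxygen, and both C5 and C2 are drawn as stereocentres.

One set of geometries, optimised at B3LYP-D3(BJ)/def2-SVP, serves both levels; each reaction energy is taken between the separate, relaxed molecules of the two sides; all energies are electronic energies in the gas phase.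

From B3LYP-D3(BJ)/def2-SVP to B3LYP-D3(BJ)/def2-TZVP this step's reaction energy goes from -32.2 kcal/mol to -25.1 kcal/mol; that is a shift of +7.1 kcal/mol.

For this class (174 counted steps), the shift has a median of +7.1 kcal/mol, eight of ten from +6.6 kcal/mol to +7.9 kcal/mol; among those counted, this step lies inside that span.

On a further step of the class, the estimate of the reaction energy at B3LYP-D3(BJ)/def2-TZVP is the value at B3LYP-D3(BJ)/def2-SVP plus 7.1 kcal/mol, give or take 0.8 kcal/mol, that span's farthest reach from its median; what the margin covers is the shift's spread among the counted steps, not the error of either level.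

On this step -32.2 kcal/mol plus 7.1 kcal/mol gives -25.1 kcal/mol, which is the value computed at B3LYP-D3(BJ)/def2-TZVP to the tenth.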